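Student: How high is the barrier when the acetyl group of `[H]/N=C(N)\C(N)=N/C(C)=O` moves over to the neighbouring carbon and cyanamide leaves, and what does the transition state look like?

Tutor: Let us begin with what a forecaster could see, and what not. It had the drawn structures, the bonds that change, the method and the questions. It had no energy, no length and no bond order from any calculation.

Take the labelled reaction, `[H]/N=[C:7](N)\[C:9](N)=[N:4]/[C:8](C)=O>>[H]/N=[C:7](/N)[C:8](C)=O.N[C:9]#[N:4]`. The acetyl carbon C8 is bonded to the imine nitrogen N4. N4 is double-bonded to C9, which carries an amino group. C9 is joined to the amidine carbon C7. In the products C8 sits on C7, giving `[H]/N=[C:7](/N)[C:8](C)=O`, and the remaining fragment is `[N:4]#[C:9]N`. So C8-C7 forms, while C9-C7 breaks and C8-N4 breaks. In the drawings C9 and N4 go from double-bonded to triple-bonded. The reacting atoms C7, C9, N4 and C8 form a ring of four atoms at the transition state.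

Now the reasoning from these structures alone. The forecaster reasoned that a shift through so small a ring should be costly, since the migrating carbon would have to bridge two atoms close to each other with poor overlap. It thought that two features would ease the cost. The forecaster argued that the carbonyl group on C8 would let the acyl carbon be attacked as by a nucleophile, with C7 expected to play that part. The forecaster also judged that the triple bond growing in the leaving fragment would assist the cleavage at C7. Weighing these, the forecaster expected a barrier above that of a plain proton transfer and below that of an unassisted alkyl shift. For the geometry, it expected C8-N4 to be stretched while N4 would still partly keep the acyl carbon. It expected C9-C7 to be the longer of the two breaking bonds, because the developing triple bond should push that cleavage on. With both breaking bonds and the new bond thought to be partway through, the forecaster concluded that the saddle point would be central.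

Next, the calculated structure, starting with the geometry. In the reactant minimum the optimised structure has C9-C7 measuring 1.52 Å at the reactant end of the path and C8-N4 measuring 1.38 Å. At the saddle point one finds C9-C7 measuring 2.07 Å at the transition state. On that distance, the forecast of 2.05 Å for C9-C7 is 0.02 Å shorter than the calculated value and counts as a hit. The bond between acyl carbon and nitrogen appears as C8-N4 measuring 1.68 Å. The forecast of 1.85 Å for C8-N4 is 0.17 Å longer than the calculated value. The new bond shows up as C8-C7 measuring 1.95 Å, against C8-C7 measuring 1.54 Å at the product end of the path. The saddle point carries a single imaginary frequency of 830i cm-1, and in that motion C9-C7 makes up 40% of the stretching of the three forming and breaking bonds in the imaginary mode.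

How far have the bonds come? A word on definitions: the bond orders are of Wiberg's kind, in the IAO basis and the charges are IAO charges. By that count C9-C7 has made 70% of its change in bond order at the transition state, and C8-N4 has made 50% of its change in bond order. For the forming bond, C8-C7 has made 47% of its change in bond order. The fourth bond of the ring appears as C9-N4 with a bond order of 2.11. Over the whole set, on average the three forming and breaking bonds stand at 56% of their change in bond order. As to where the saddle point lies on the path, the blind forecast that the transition state would be central holds: the saddle point is central.

That leaves the energy, which was your opening question. The convention comes with it: barriers are counted from the minimum at the reactant end of the path; unless something else is named they are given in electronic energy, in the gas phase, at B3LYP-D3(BJ)/def2-SVP. The two ends of the path are separated by a reaction energy of 19.5 kcal/mol in electronic energy between the minima at the two ends of the path at B3LYP-D3(BJ)/def2-SVP in the gas phase. For the climb itself the calculation gives a 91.1 kcal/mol barrier in electronic energy above the minimum at the reactant end of the path at B3LYP-D3(BJ)/def2-SVP in the gas phase. Set against this number, the blind forecast of 44.0 kcal/mol for the barrier in electronic energy above the minimum at the reactant end of the path at B3LYP-D3(BJ)/def2-SVP in the gas phase lies 47.1 kcal/mol under the calculated value.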